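The bonds to be made and broken carry the labels of `CO[N:6]([CH:8]=[O:3])[C:1](=O)O>>CO/[N:6]=[CH:8]/[O:3][C:1](=O)O`: C1-O3 forms and C1-N6 breaks. A carbon-oxygen bond forms, a carbon-nitrogen bond breaks, a carbon-nitrogen single bond becomes a double bond and a carbon-oxygen double bond becomes a single bond: this step and the other members of its class, steps that start from one molecule, taken from two public data sets and computed anew, share this pattern of bonds. For the class it counts which bonds change and which of them share an atom, nothing else in the molecule; no member has more than 10 non-hydrogen atoms.

The reactant is one open-chain molecule, and N6 carries three groups in it. A methoxy group is attached through its oxygen. The formyl carbon C8 bears one hydrogen and a double bond to O3. C1 is the carbon of a carboxyl group, with a carbonyl oxygen and a hydroxyl group of its own. N6 bears no hydrogen, and both carbonyl carbons, C1 and C8, stand directly on it. O3 and C1 are joined through C8 and N6, three bonds apart as drawn. Neither side of the reaction contains a drawn ring, and neither carries a formal charge. The step carries the carboxyl group from N6 to O3 within the one molecule. At the saddle point the reacting atoms C1, N6, C8 and O3 form a ring of four atoms. In the same step C8-N6 rises to a double bond and C8-O3 drops to a single bond. New in the product is the oxygen bridge: O3 now links C8 to C1, and C1 now bears O3 in place of N6. C8 now bears its hydrogen, O3 and the double bond to N6, which also bears the methoxy group.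

The geometries come from B3LYP-D3(BJ)/def2-SVP; the barriers, electronic energies in the gas phase, count from the minimum at the reactant end of the path. This step's barrier is 45.3 kcal/mol at B3LYP-D3(BJ)/def2-SVP and 43.9 kcal/mol at ωB97M-V/def2-TZVP: it moves by -1.4 kcal/mol. Eight of ten of the 122 steps of its class computed alike show a move between -2.6 kcal/mol and +2.0 kcal/mol, with a median of -1.3 kcal/mol: this step lies inside that span. Here the allowance outweighs the class's median move, -1.3 kcal/mol; what carries over to a next step computed alike is the barrier at B3LYP-D3(BJ)/def2-SVP plus the class's median, with an allowance of 3.3 kcal/mol, as an estimate of the barrier at ωB97M-V/def2-TZVP: the sum lay that near in eight of ten or more of the steps counted. With nothing added this step's barriers at B3LYP-D3(BJ)/def2-SVP and at ωB97M-V/def2-TZVP lie 1.4 kcal/mol apart; the sum with the median, 44.0 kcal/mol, is 0.1 kcal/mol off, within the allowance. This step is itself among the 122 steps counted.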